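The forecaster saw the structures, the bonds that change, the level and the medium. It saw no number of the calculation. I begin where it began, with the drawing. Here is the step: `C1([C:8](=[CH2:7])[O:6][CH2:3][CH:9]=[CH2:2])/C([C@@H](NN=1)[C@H]1[C@H](O)[C@@H]([C@H](O1)CO)O)=N/[H]>>OC[C@H]1O[C@@H]([C@H]2/C(=N\[H])C(=NN2)[C:8]([CH2:7][CH2:2][CH:9]=[CH2:3])=[O:6])[C@@H]([C@@H]1O)O`. The reaction is the Claisen rearrangement of an allyl enol ether.

I read the bonds off the labels. C2-C7 forms. C3-O6 breaks. O6-C8 rises to a double bond and C8-C7 becomes single. C9-C3 turns into a double bond and C2-C9 falls to a single bond. I commit to that list and turn to the forecaster's reasoning.

The forecaster reasoned from the barrier of the unsubstituted parent ether. The forecaster judged the ring on C8 to be electron-poor. It thought that ring could conjugate with the developing carbonyl. The forecaster expected this to stabilise a polarised transition state. That should put the barrier under the parent's. The unsubstituted allyl part should give no special help at C2 or C3. The remote sugar should contribute little. For the geometry, the forecaster pictured a transition state with bond breaking ahead of bond making. It expected C3-O6 to be substantially stretched and the C2-C7 contact to remain long. The ring might also lengthen the breaking bond slightly.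

I need numbers now. A neural network potential named OrbMol v2 provided energies and structures. Barriers count from the starting minimum, as gas-phase electronic energy, except where stated.

I ask how high the step is. The calculation yields a barrier of 28.2 kcal/mol. The blind guess of 27.0 kcal/mol for the barrier lies 1.2 kcal/mol under the calculated value. The step also has a -20.6 kcal/mol reaction energy, between the path's two minima. A single starting conformer stands behind the barrier.

Next I ask how far the bonds have changed. Bond orders are Wiberg's, from GFN2-xTB. The transition state shows C2-C7 with a bond order of 0.36 at the saddle point and C3-O6 with a bond order of 0.48. Around C8 I read C8-C7 with a bond order of 1.45 and O6-C8 with a bond order of 1.36. Around C9 I read C9-C3 with a bond order of 1.36 and C2-C9 with a bond order of 1.54.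

Now the lengths. I take C3-O6. In the reactant I find a C3-O6 separation of 1.42 Å at the start of the path. The transition state has C3-O6 measuring 1.86 Å in the transition state. The guess of 1.98 Å for C3-O6 is 0.12 Å longer than the calculated value.

Then C2-C7. In the product I find C2-C7 at 1.54 Å at the product end of the path. The transition state has C2-C7 at 2.19 Å at the saddle. The forecast of 2.30 Å for C2-C7 is 0.11 Å longer than the calculated value. The potential was built to copy ωB97M-V in def2-TZVPD. One shift fitted to DFT on similar steps lowered the energy of the saddle point by three tenths of a kcal/mol.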